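Here is the problem for today: `[H]/[N:8]=[CH:7]/[CH:6]1C(O)N[C:2]1=O>>O=[C:2]1NC(O)[CH:6]=[CH:7][NH:8]1`. How high is the barrier of this rearrangement, and how long are N8-C2 and C2-C6 at the transition state? For the convention of the answer, energies are given in electronic energy at B3LYP-D3/TZVP in the gas phase, unless something else is named, and a barrier is counted from the reactant as the data set optimised it on its own. The energies are the RGD1 data set's own, at B3LYP-D3/TZVP; the set assigned the saddle point to this reaction with a trained classifier and reports no path followed from it at a DFT level; bond orders and charges are ours, at B3LYP-D3(BJ)/def2-SVP on the data set's geometries.

Let us begin with the structures, as you always do. The reactant is a ring of four atoms: the carbonyl carbon C2, a ring nitrogen, a carbon that bears a hydroxyl group, and C6. On C6 hangs a side chain of two atoms, C7 and N8, drawn with a double bond between them. The product is a ring of six atoms. What has been taken into the ring? C7 and N8, which now stand between C6 and C2.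

Which bonds change, then? N8-C2 forms. C2-C6 breaks. C7-C6 rises to a double bond. N8-C7 drops to a single bond. Count the reacting atoms and you find four of them, C2, C6, C7 and N8, so the transition state has a ring of four atoms. In effect the carbonyl carbon is handed from C6 to N8 across the side chain.

What does the saddle point look like? Your question is how long the forming and the breaking bond are there, and the calculation gives 1.97 Å for N8-C2 and 2.17 Å for C2-C6 at the transition state.

How far has each bond changed? A word on the measure comes before any answer: the bond orders are of Wiberg's kind, in the IAO basis and the charges are IAO charges, at B3LYP-D3(BJ)/def2-SVP on the data set's geometries. On the two bonds at the carbonyl carbon: N8-C2 has made 36% of its change in bond order at the transition state, and C2-C6 has made 60% of its change in bond order. And the two bonds of the side chain? The calculation gives C7-C6 with a bond order of 1.22 and N8-C7 with a bond order of 1.71. Where does the saddle point stand between the two sides? By the calculation, the transition state is central.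

Now the main question: how high is the climb? The calculation gives a barrier of 47.6 kcal/mol in electronic energy at B3LYP-D3/TZVP in the gas phase (above the reactant as the data set optimised it on its own). What does the ring of six atoms return? For that the calculation gives a reaction energy of -27.5 kcal/mol in electronic energy at B3LYP-D3/TZVP in the gas phase (between the molecules of the two sides, each as the data set optimised it on its own). And for the back reaction? There the calculation gives a 75.0 kcal/mol reverse barrier in electronic energy at B3LYP-D3/TZVP in the gas phase (above the product as the data set optimised it on its own).

In short: a barrier of 47.6 kcal/mol in electronic energy at B3LYP-D3/TZVP in the gas phase (above the reactant as the data set optimised it on its own); N8-C2 at 1.97 Å and C2-C6 at 2.17 Å at the transition state.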